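Bonds to make and break, by atom label, in this one step: `C=[C:1](C(C)=[C:8]=[NH:5])[CH2:4][OH:2]>>[O:2]=[CH2:4].C=[C:1]1C(C)=[C:8]1[NH2:5]`. A class means here the same pattern of bonds that form, break or change their order, between the same elements; its members are steps of two public data sets, computed anew.

C1-C8 forms. N5-H2 forms. C4-C1 breaks. O2-H2 breaks. In the same step C4-O2 rises to a double bond and N5-C8 drops to a single bond.

The reactant `C=[C:1]([CH2:4][OH:2])C(C)=[C:8]=[NH:5]` is a single neutral molecule, a ketenimine with an alcohol arm. C8 is the central carbon of that unit, double-bonded to N5 on one side and to an unlabelled carbon on the other. N5 carries one hydrogen. The unlabelled carbon holds a methyl group and has a single bond to C1. C1 is an alkene carbon, with a double bond to a terminal methylene group and a single bond to C4. C4 is a methylene carbon that carries the hydroxyl oxygen O2, and O2 carries H2. At the saddle point the reacting atoms form a ring of six atoms, in the order C1, C4, O2, H2, N5, C8.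

One molecule gives two, both neutral as drawn. C4 and O2 end up as formaldehyde, `[CH2:4]=[O:2]`, with C4 still carrying its two hydrogens. The other product is `C=[C:1]1C(C)=[C:8]1[NH2:5]`. Here C1-C8 closes a new three-membered ring of carbons, made up of C1, C8 and the methyl-bearing carbon, with a ring double bond between C8 and that methyl-bearing carbon. C1 keeps its methylene group outside the ring, and C8 now bears an amino group, N5 holding the former H2 and its original hydrogen.

Gas phase, electronic energies, barriers from the minimum at the reactant end of the path; the geometries come from B3LYP-D3(BJ)/def2-SVP. The barrier of this step: 79.3 kcal/mol at M06-2X/def2-TZVP; 80.3 kcal/mol at ωB97M-V/def2-TZVP; the move, +1.0 kcal/mol. Of its class 31 steps are computed alike: for them that move has a median of -0.4 kcal/mol, and eight of ten lie between -1.3 kcal/mol and +0.8 kcal/mol: this step lies over the upper end of that span. The class's median move, -0.4 kcal/mol, is small: what counts on a next step of this class computed alike is the allowance: the barrier at M06-2X/def2-TZVP with the median added came within 1.2 kcal/mol of the barrier at ωB97M-V/def2-TZVP in eight of ten or more of these steps. For this step the sum did not come within the allowance: 78.9 kcal/mol, 1.4 kcal/mol from its barrier at ωB97M-V/def2-TZVP; with nothing added the two barriers lie 1.0 kcal/mol apart; this step is itself among the 31 steps counted.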